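How high is the barrier of this step, and what does its transition state look like: `c1cc(cnc1COc1c([CH:3]=[O:9])c(ccc1)O)C(OC)=O.[CH:7](/C)=[CH:6]\[N:10]1CCC[C@H]1[C:4]([OH:2])=O>>[N+:10]1(=[CH:6]\[C@@H:7](C)[C@H:3](c2c(O)cccc2OCc2ncc(C(OC)=O)cc2)[OH:9])/[C@@H](CCC1)[C:4](=O)[O-:2]`?

The forecaster pictured C7 attacking C3 with the acid of the proline ring delivering H2 to O9. It reasoned that charge separation in the gas phase should be costly unless the proton moves. It expected O9 to become strongly basic as C3 pyramidalizes and to pull H2 away from O2. H2 should therefore be shared substantially at the saddle point, with a clearly stretched H2-O2 bond. The proton should sit near the middle between O2 and O9 and a little closer to O2.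

Next the forecaster judged the enamine to be a good donor. It reasoned that the ortho alkoxy and ortho hydroxyl groups should donate into the carbonyl and deactivate the aldehyde. That should make the transition state somewhat later than with a simple aliphatic aldehyde. The forming C3-C7 bond should then have a length typical of an enamine addition to an acid-activated carbonyl.

For the barrier, the forecaster reasoned that the proton transfer should assist the addition and ease the climb. It thought that the loss of conjugation in the aromatic aldehyde and the charge separation should raise the barrier somewhat. It also reasoned that a weak contact from the phenol hydroxyl to O9 should help the reactants and the saddle point alike, so the two effects should partly cancel.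

Now read the drawn structures for yourself. In the reactants H2 sits on O2, C3 is the aldehyde carbon, double-bonded to O9, and C7 is double-bonded to C6, which stands on N10. Between the two sides, C3-C7 and O9-H2 form and H2-O2 breaks. C3-O9 and C6-C7 drop to single bonds, and N10-C6 turns into a double bond. In the product N10 bears a formal plus charge and O2 a formal minus charge.

In kind, the step is an addition of a proline enamine to an aldehyde.

The origin of geometries and energies is OrbMol v2, a neural network potential.

Counting starts at the two partners' complex, in gas-phase electronic energy.

This addition has a barrier of 16.2 kcal/mol. The barrier counts from one arrangement and conformer of the partners, and a lower one may exist.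

The blind guess of 12.0 kcal/mol for the barrier turned out 4.2 kcal/mol too low.

Beside it stands a reaction energy of 4.6 kcal/mol between the minima at either end.

Let us turn to the carbon-carbon contact. The product carries a C3-C7 length of 1.57 Å at the path's product end, and the saddle point has C3-C7 at 1.95 Å in the transition state.

The guess of 2.05 Å for C3-C7 was 0.10 Å too long.

Now for the other bonds of that structure. GFN2-xTB gave the Wiberg bond orders. Around the new contact the saddle point shows a bond order of 0.44 for C3-C7 at the saddle, a bond order of 1.34 for C6-C7 and a bond order of 1.42 for N10-C6. The two carbon-oxygen bonds have a bond order of 1.34 for C3-O9 and a bond order of 1.24 for O2-C4. The proton's two bonds have a bond order of 0.16 for O9-H2 and a bond order of 0.68 for H2-O2.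

Last comes the proton itself. On the oxygen that receives it, the product has an O9-H2 length of 0.99 Å at the path's product end, and the saddle point has O9-H2 measuring 1.50 Å at the saddle. On the oxygen that gives it up, the reactant has an H2-O2 length of 0.98 Å at the reactant end, and the saddle point has H2-O2 measuring 1.03 Å at the transition state.

The guess of 1.20 Å for H2-O2 turned out 0.17 Å too long. The potential approximates ωB97M-V/def2-TZVPD. A correction fitted to DFT on like steps lowered the energy of the saddle point by three tenths of a kcal/mol. The electronic energies include no zero-point energy, while a hydrogen moves in this step. A hydrogen bond that is not drawn joins a hydroxyl hydrogen of the substrate to O9 at all three points.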